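Bonds to make in `F[C:7]([CH:3]=[CH2:9])=[CH2:1].COC(=O)[C:6](SC)=[CH2:4]>>COC(=O)[C@:6]1(SC)[CH2:1][C:7](F)=[CH:3][CH2:9][CH2:4]1`: C9-C4 forms between the two methylene ends, C4 on the alkene and C9 on the diene, and C1-C6 forms between the diene's other methylene end and the alkene's substituted carbon. No bond is drawn as breaking outright. C7-C1, C9-C3 and C4-C6 each drop to a single bond, and C3-C7 rises to a double bond.

Partners, for later reference. The diene is an open chain of four carbons, C1, C7, C3, C9 in that order, with fluorine on the inner carbon C7, directly beside C1; C3 carries a hydrogen. The alkene has two groups on C6, a methyl ester joined through its carbonyl carbon and a methylthio group joined through sulfur, while C4 carries two hydrogens and nothing else.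

What is new in the product is a six-membered carbon ring: C6 now bears the ester and the methylthio group beside its two ring bonds, and the fluorine stands on the ring's one double bond, at C7.

Of this reaction's class 50 reactions are computed by us and summarised on a card (the numbers of one class's reactions, counted together); each is, as drawn, a Diels-Alder reaction; all of them pair itaconic anhydride or a monosubstituted alkene with a 1-substituted or 2-substituted open-chain diene, or a 1,1-disubstituted alkene with a 2-substituted one; the card takes, of each reaction, the path that puts the dienophile's carbonyl group on its double bond exo (away from the diene's inner carbons) and places the carbon that bears it 1,3 to the diene's substituted carbon on the new ring. Electronic energies throughout, at ωB97M-V/def2-TZVP//B3LYP-D3(BJ)/def2-SVP in the gas phase; barriers are measured from the separated molecules. On the card the middle eight tenths of the barriers run from 15.3 kcal/mol to 22.0 kcal/mol, around a median of 16.7 kcal/mol. With each member left out in turn, the median of the others misses its barrier by 2.0 kcal/mol on the mean and comes within two kcal/mol for 72% of them. The estimate for this reaction is 16.7 kcal/mol: the median of the members beside it. This reaction's barrier from the calculation itself is 16.1 kcal/mol. This reaction's barrier falls inside the span of eight of ten of the card's barriers. Estimate and calculation lie 0.6 kcal/mol apart, the estimate too high; on the mean the card errs by 2.0 kcal/mol, so this miss is the smaller. Of the two forming bonds the card counts, in each reaction, the shorter and the longer; at the saddle point, for the shorter forming bond (C9-C4 here) the card's middle eight tenths run from 2.05 Å to 2.13 Å, the card's estimate is 2.10 Å, the calculated length 1.96 Å; for the longer forming bond (C1-C6 here) the card's middle eight tenths run from 2.39 Å to 2.50 Å, the card's estimate is 2.45 Å, the calculated length 2.96 Å.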